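`O=c1o[cH:6][cH:4][cH:7][cH:2]1.Cc1ccc([CH:3]=[CH2:9])cc1>>Cc1ccc([C@H:3]2[C@@H:2]3C(=O)O[C@@H:6]([CH:4]=[CH:7]3)[CH2:9]2)cc1`

`O=c1o[cH:6][cH:4][cH:7][cH:2]1.CC(=O)N[CH:3]=[CH2:9]>>CC(=O)N[C@@H:3]1[C@H:2]2C(=O)O[C@H:6]([CH:4]=[CH:7]2)[CH2:9]1`

As drawn, from left to right, either reaction is a Diels-Alder reaction of a 2-pyrone with an alkene.

The one change between the two structures sits on the alkene carbon C3: the 4-methylphenyl member has a 4-methylphenyl group there, the acetamido member an acetamido group, joined through its nitrogen. Everything else in the two drawings carries the same labels. The partner in both members is the pyrone, a six-membered lactone ring with one ring oxygen and a carbonyl carbon next to it. Going round from the carbonyl carbon, the ring runs C2, C7, C4, C6 and back through the ring oxygen. The alkene has two carbons: C3, and C9, a methylene end. Two bonds form, C2-C3 and C6-C9, and none breaks as drawn. C3-C9 drops to a single bond. C2-C7 and C4-C6 each drop to a single bond, and C7-C4 rises to a double bond. The changed group stands directly on an atom that gains a bond, with no atom between it and the reacting carbon. Each product is a bridged bicyclic lactone with C2 and C6 as bridgeheads. Three two-atom bridges link them: C7-C4 with its new double bond, the carbonyl carbon with the ring oxygen, and C3-C9.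

The numbers compared are electronic energies at B3LYP-D3(BJ)/def2-SVP; a barrier means, for both members, the height above the separated molecules; each structure is the one optimised in the gas phase, with the solvent model added by a single-point calculation; no lower barrier is named where the two lie within 1.0 kcal/mol.

In the gas phase the calculation gives 13.3 kcal/mol for the 4-methylphenyl member and 15.7 kcal/mol for the acetamido member; between the two lies a gap of 2.4 kcal/mol, the 4-methylphenyl member being the lower.

The 4-methylphenyl member's barrier stands at 13.3 kcal/mol and the acetamido member's at 14.9 kcal/mol in a conductor-like polarizable continuum model of acetonitrile; the gap is 1.6 kcal/mol, and the lower barrier is the 4-methylphenyl member's.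

The barriers move by 0.0 kcal/mol for the 4-methylphenyl member and by -0.8 kcal/mol for the acetamido member between the gas phase and the conductor-like model of acetonitrile; the gap between the two, counted as the acetamido member's barrier less the 4-methylphenyl member's, changes from +2.4 kcal/mol to +1.6 kcal/mol, by 0.8 kcal/mol.

Across 183 counted pairs of 132 reactions in this class, a gap moves by 0.6 kcal/mol in the median where a barrier moves by 0.6 kcal/mol (sizes alone), and by 1.2 kcal/mol or less in eight pairs of ten; among the 132 pairs with a called gap in the gas phase the order is the same in the conductor-like model of acetonitrile for 114, the other way round for none and too close to call for 18; this pair is among those counted.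

Turning to a further pair of the class, the gap in the gas phase stands for the gap in the conductor-like model of acetonitrile, give or take 1.2 kcal/mol in eight cases of ten; a barrier by itself moves by 0.6 kcal/mol in the median, no further than a gap (0.6 kcal/mol); none of these numbers says how accurate the continuum model is.

For this pair the gap's move is 0.8 kcal/mol: within the 1.2 kcal/mol that covers eight cases of ten; the pair's order holds: the 4-methylphenyl member has the lower barrier in the gas phase and in the conductor-like model of acetonitrile.

How often such an estimate holds was counted on some computed cases of the class; for further cases it may hold less often.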